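`C[C:3](=[O:7])/[CH:1]=[CH:2]/C(F)(F)F.C[C:8](c1ccco1)=[CH2:5]`

C2-C8 and O7-C5 are the two bonds to be made in `C[C:3](=[O:7])/[CH:1]=[CH:2]/C(F)(F)F.C[C:8](c1ccco1)=[CH2:5]>>C[C:3]1=[CH:1][C@H:2](C(F)(F)F)[C@@:8](C)(c2ccco2)[CH2:5][O:7]1`. No bond breaks outright; what changes otherwise is the order of bonds already drawn.

The step drawn here, read from left to right, is a hetero-Diels-Alder reaction of a heterodiene with an alkene.

What are the two molecules on the left? The heterodiene is `C[C:3](=[O:7])/[CH:1]=[CH:2]/C(F)(F)F`, an enone in which O7 is doubly bonded to C3 and C1 is doubly bonded to C2, with a single bond between C3 and C1. The alkene is `[CH2:5]=[C:8](C)c1ccco1`, whose double bond joins C8 to the methylene end C5.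

What stands on the right? One molecule, `C[C:3]1=[CH:1][C@H:2](C(F)(F)F)[C@@:8](C)(c2ccco2)[CH2:5][O:7]1`, a dihydropyran. Its six-membered ring runs from O7 through C3, C1, C2, C8 and C5 and closes on O7.

What becomes of the double bonds? C3-O7 drops to a single bond, as do C2-C1 and C8-C5. C1-C3 rises to a double bond, and this is the double bond of the new ring.

What sits at the reacting atoms? C3 bears a methyl group. C2 bears the trifluoromethyl group and one hydrogen, and on the left that group stands trans to the acetyl group across C1-C2. C8 bears a methyl group and a furyl group, attached through the furan carbon next to its oxygen. C5 bears two hydrogens.

Which new stereocentres appear? C2 and C8 are both stereocentres on the right, each drawn with a defined configuration, and neither is one on the left.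

Throughout this class two molecules become one; a reaction energy here is the product side's energy less the reactant side's, taken between the separate, relaxed molecules of the two sides; energies, geometries and harmonic frequencies alike come from B3LYP-D3(BJ)/def2-SVP, gas phase; each species counts as an ideal gas at 1 atm, 298.15 K. This step's reaction energy is -28.3 kcal/mol in electronic energy and -7.8 kcal/mol in free energy: a correction of +20.5 kcal/mol. The entropy term alone comes to +16.7 kcal/mol: the product is one molecule where two moved and turned freely, and that motion is now vibration; the rest of the correction, +3.8 kcal/mol, is zero-point energy and thermal enthalpy. Class aside, over 22,021 computed steps in which two molecules become one, none larger than 28 non-hydrogen atoms, the median correction is +18.1 kcal/mol, four in five from +16.1 kcal/mol to +19.7 kcal/mol; so a step of no known class is estimated by its electronic reaction energy plus 18.1 kcal/mol, with 2.0 kcal/mol as the margin. That count is mostly of cycloadditions, though, and a whole class of any kind can lie outside its margin, often at about 15 kcal/mol. Among 174 counted steps of this class the median correction is +19.1 kcal/mol; +18.3 kcal/mol to +19.8 kcal/mol holds four in five; this step lies over that range. For a further step of the class: add 19.1 kcal/mol to its electronic reaction energy to obtain the one in free energy; margin 0.8 kcal/mol, that range's farthest reach from its median; it is the correction's spread that the margin measures: how accurate the reaction energy is at this level is another matter. For this step the count of molecules alone leads to -10.2 kcal/mol, the calculation to -7.8 kcal/mol: a gap of 2.4 kcal/mol, outside the count's margin of 2.0 kcal/mol. The class's rule, worked likewise: -28.3 kcal/mol plus 19.1 kcal/mol gives -9.2 kcal/mol, 1.4 kcal/mol from the computed -7.8 kcal/mol, outside the class's margin of 0.8 kcal/mol; on this step the class's rule is the closer of the two.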